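On seeing `CC(N)(N)C(=O)CO` set beside `CC(N)(N)C(O)C=O`, the forecaster thought of an internal exchange of roles between two neighbouring carbons. The labelled form `CC(N)(N)[C:4](=[O:5])[CH2:2][OH:8]>>CC(N)(N)[CH:4]([OH:5])[CH:2]=[O:8]` shows what has to happen. H2 leaves C2 and goes to C4; H8 leaves O8 and goes to O5. C2-O8 rises to a double bond, and C4-O5 drops to a single bond. Nothing outside the molecule takes part.

How costly should that be? The forecaster reasoned that H2 would have to bridge two adjacent carbons in a tight arrangement while H8 crossed between the two oxygens. It reasoned that two hydrogen transfers at once, with no helper and no polar surroundings, should be expensive. The forecaster thought the carbon bearing two amino groups and a methyl group might ease matters slightly, and it expected no change of the overall view from that.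

Where should the saddle point lie? The forecaster judged the two isomers to be close in energy, so it expected a central transition state. It pictured H2 roughly equidistant from C2 and C4, and it pictured H8 partway between O8 and O5.

What has to be known before anything else is the geometry. The reacting atoms form a ring of six atoms at the saddle point, and the optimised structure has a single imaginary frequency of 1118i cm-1. Where is H2? The starting point is C2-H2 measuring 1.11 Å at the reactant end of the path. At the top of the path the calculation finds C2-H2 measuring 1.34 Å at the transition state and C4-H2 measuring 1.55 Å. The forecast of 1.38 Å for C4-H2 was 0.17 Å too short.

Where is H8? It begins with O8-H8 measuring 0.98 Å at the reactant end of the path. The saddle point shows O8-H8 measuring 1.47 Å at the transition state and O5-H8 measuring 1.10 Å. On this oxygen-hydrogen distance, the forecast of 1.22 Å for O8-H8 was 0.25 Å too short.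

Lengths alone leave open how much bonding is left, and for that a definition is needed: charges are IAO charges and bond orders are Wiberg bond orders in the IAO basis, at B3LYP-D3(BJ)/def2-SVP. For the proton, O8-H8 has covered 71% of the way to its product bond order at the transition state, and O5-H8 has covered 70% of the way to its product bond order. For the other hydrogen, C2-H2 has covered 46% of the way to its product bond order, and C4-H2 has covered 34% of the way to its product bond order. What of the sequence? Along the path O8-H8 and O5-H8 change together, and along the path O8-H8 changes before C4-H2. The path runs in one stage. The two carbon-oxygen bonds can be asked about as well: the computed structure has a bond order of 1.37 for C2-O8 at the transition state and a bond order of 1.32 for C4-O5.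

How far has the whole set of bonds come? The four forming and breaking bonds have made 55% of their change in bond order on average. Regarding the place of the saddle point on the path, the blind forecast that the transition state would be central holds: the transition state is central.

Which motion carries the molecule over the top? O8-H8 makes up 35% of the stretching of the four forming and breaking bonds in the imaginary mode, and C4-H2 makes up 26% of the stretching of the four forming and breaking bonds in the imaginary mode.

The energies remain, and they need a convention: what follows is electronic energy at ωB97M-V/def2-TZVP on geometries from B3LYP-D3(BJ)/def2-SVP in the gas phase wherever nothing else is named, with each barrier counted from the minimum at the reactant end of the path. How do the two ends compare? Between the isomers the result is a reaction energy of 1.4 kcal/mol in electronic energy between the minima at the two ends of the path at ωB97M-V/def2-TZVP//B3LYP-D3(BJ)/def2-SVP in the gas phase. How high is the climb? It comes out as a barrier of 44.4 kcal/mol in electronic energy above the minimum at the reactant end of the path at ωB97M-V/def2-TZVP//B3LYP-D3(BJ)/def2-SVP in the gas phase. The blind forecast of 52.0 kcal/mol for the barrier in electronic energy above the minimum at the reactant end of the path at ωB97M-V/def2-TZVP//B3LYP-D3(BJ)/def2-SVP in the gas phase was 7.6 kcal/mol too high.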